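`C[c:9]1[n:2][n:8][cH:4][n:6][n:7]1.C[C:11]([N+](=O)[O-])=[CH2:5]`

C9 of the ring in `C[c:9]1[n:2][n:8][cH:4][n:6][n:7]1` carries a methyl group, and C4, opposite it, carries a hydrogen. Each of these two ring carbons has two nitrogens as neighbours: N2 and N7 at C9, N8 and N6 at C4. The ring is six-membered, with four nitrogens and two carbons. In `C[C:11]([N+](=O)[O-])=[CH2:5]` C11 carries a methyl group and a nitro group, and its partner in the double bond, C5, is a methylene end with two hydrogens.

What do these two structures give? The product as drawn is `C[C@@:9]12[N:2]=[N:8][C@@H:4]([N:6]=[N:7]1)[C@:11](C)([N+](=O)[O-])[CH2:5]2`, and every atom of both partners stays in it.

Which new bonds does the drawing ask for? Two bonds form, C9-C5 and C4-C11. The methylene end is joined to the ring carbon with the methyl group, and the carbon with the nitro group is joined to the ring carbon with the hydrogen.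

What becomes of the bonds already present? C5-C11 drops to a single bond. C9-N7, C9-N2, N6-C4 and N8-C4 all drop to single bonds. N2-N8 and N7-N6 each rise to a double bond.

What shape does the product have? C9 and C4 are bridgeheads joined by three bridges of two atoms each: N2 and N8, N7 and N6, C5 and C11. Any two bridges close a six-membered ring with the two bridgeheads. C9 keeps its methyl group, C4 keeps its hydrogen, and C11 keeps both its methyl group and its nitro group. C5 stands between C9 and C11 and still has its two hydrogens.

How high is the barrier to these changes?

Each number in a solvent rests on single points at the gas-phase geometries, in electronic energy at B3LYP-D3(BJ)/def2-SVP, and is set against the gas phase; the barrier is counted from the complex of the two partners; up to 0.5 kcal/mol counts as about the same. The calculation gives this step a barrier of 19.1 kcal/mol in the gas phase.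

The conductor-like model lowers the barrier by 0.9 kcal/mol in acetonitrile and lowers it by 0.5 kcal/mol in toluene: the second counts as about the same as in the gas phase. SMD raises the barrier by 0.1 kcal/mol in acetonitrile and raises it by 1.2 kcal/mol in toluene: the first counts as about the same as in the gas phase. For toluene SMD leaves the barrier 1.7 kcal/mol above the conductor-like model's, the larger of the two gaps between the models.

Which atoms carry the charge in question? Charges are IAO charges. The labelled atoms are C9, N2, N8, C4, N6 and N7 of the ring and C5 and C11 of the other partner's double bond: at them C9-C5 and C4-C11 form, C5-C11, C9-N7, C9-N2, N6-C4 and N8-C4 drop to single bonds, and N2-N8 and N7-N6 rise to double bonds. The labelled atoms bear about as much charge, whatever its sign, at the transition state as at the reactant end of the path. In every 100 steps computed alike whose labelled atoms bear about as much charge, signs aside, at the transition state, acetonitrile in the conductor-like model lowers the barrier in 51, raises it in 16 and leaves it about the same in 33: this step belongs to the 51 with the lower barrier; in SMD acetonitrile leaves this step's barrier about the same.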